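Here is the reaction on the board today: `CC(C)(O)CCC[C@H](C)/C=C(\C)C/C=C/C=C1C[C@@H]([OH:5])C([C@@H](C1)O)=C.c1cc(cc[n+:4]1[C:6](=O)C(C)C)N1CCCC1.CC(C([O-:3])=O)C>>[C@@H]1(O)C/C(=C\C=C\C/C(C)=C/[C@H](CCCC(C)(C)O)C)C[C@H](C1=C)[O:5][C:6](=O)C(C)C.[OH:3]C(=O)C(C)C.N1(c2cc[n:4]cc2)CCCC1`. On seeing these structures, the forecaster reasoned that O5 would attack C6 and that O3 would act as a general base on H5. The step is an acyl transfer from an acyl pyridinium ion to an alcohol, with a carboxylate taking the proton. The forecaster saw the structures, the bonds that change, the method and the questions, but no number.

How high should the barrier be? The forecaster pictured a tight ion pair in the gas phase with the isobutyrate bound to the cation. It reasoned that this electrostatic stabilisation would be partly given up as the charge is neutralised. The forecaster thought the pyrrolidino group would make the cation less electrophilic and raise the barrier. It expected the isopropyl group beside C6 and the secondary alcohol to raise the barrier as well.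

And what should the transition state look like? The forecaster expected the highest point to lie where deprotonation drives O5 onto C6. It reasoned that an alkoxide would be far more basic than a carboxylate, so the proton should sit mostly on O3 once O5 is substantially bonded to C6. The forecaster expected a late proton transfer, with H5-O3 stretched but near a normal hydroxyl bond. The forecaster reasoned that C6-N4 would lengthen as C6 turned pyramidal, because the tetrahedral species should hold this good leaving group only weakly. It expected that bond to be clearly stretched at the saddle point but unbroken.

Now you can open the calculation. Structures and energies were computed with a neural network potential named OrbMol v2. The potential approximates ωB97M-V with def2-TZVPD. A small network taught on similar steps at the potential's target DFT level corrected the electronic energies. Before any energy, note the setting: barriers count from the path's first minimum, in gas-phase electronic energy; at the start of the path the molecules lie together as a single complex.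

So how high is the barrier? You get an activation barrier of 9.6 kcal/mol. The blind guess of 13.0 kcal/mol for the barrier was 3.4 kcal/mol too high. And the step as a whole? It has an energy of reaction of -14.1 kcal/mol from start to end of the path, where the products stay together as one complex. The start is one located arrangement of the partners, in one conformer, which need not be the lowest.

Where do the four bonds stand at the transition state? The Wiberg bond orders were taken from GFN2-xTB. Around C6, you find O5-C6 with a bond order of 0.38 in the transition state and C6-N4 with a bond order of 0.79. Around the proton, you find O5-H5 with a bond order of 0.35 and H5-O3 with a bond order of 0.47.

Let us turn to lengths, with the bond that forms between O5 and C6. The saddle point shows O5-C6 measuring 1.91 Å in the transition structure, and the product has an O5-C6 distance of 1.37 Å at the path's product end.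

What about the proton? The reactant has O5-H5 of length 1.00 Å at the path's reactant end. The saddle point has O5-H5 at 1.25 Å at the transition state, with H5-O3 at 1.17 Å in the transition structure. The guess of 1.12 Å for H5-O3 lay 0.05 Å too short. The acid formed in the product shows H5-O3 of length 0.98 Å at the product end of the path.

That leaves the bond to the pyridine nitrogen. The reactant has C6-N4 of length 1.47 Å at the reactant end of the path, and the saddle point has C6-N4 of length 1.55 Å at the saddle point. The guess of 1.70 Å for C6-N4 ended up 0.15 Å too long. Zero-point energy is missing from the electronic energies, while a hydrogen moves in this step. At the end of this path the pyridine has left the carbon; a shallow tetrahedral adduct on the way is not ruled out at the reference level.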